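`[CH:4]#[N+:7][O-:8].N#CC[N:5]=[CH2:1]>>N#CC[N:5]1[CH:4]=[N:7][O:8][CH2:1]1`

`C[C:4]#[N+:7][O-:8].N#CC[N:5]=[CH2:1]>>C[C:4]1=[N:7][O:8][CH2:1][N:5]1CC#N`

Read from left to right, both reactions drawn here are of one class: each is a 1,3-dipolar cycloaddition of a nitrile oxide to an imine.

The imine is the same in the hydrogen member and the methyl member: N5 is double-bonded to the methylene carbon C1, and N5 also carries a cyanomethyl group. The other partner in each is a nitrile oxide, a carbon C4 triple-bonded to a positively charged N7, which is joined to a negatively charged O8. The bond changes are the same in both reactions. C4-N5 forms and O8-C1 forms. The C4-N7 triple bond drops to a double bond, and N5-C1 drops to a single bond. As drawn, no bond breaks outright. The one group that differs sits directly on C4, an atom of a new bond: a hydrogen in the hydrogen member, a methyl group in the methyl member. Each product is a neutral five-membered ring running N5, C4, N7, O8, C1, with the cyanomethyl group on N5.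

A barrier means, for both members, the height above the separated molecules; at 1.0 kcal/mol or less a gap counts as too close to call; the level and the medium stay the same throughout: B3LYP-D3(BJ)/def2-SVP, in the gas phase; each structure is optimised at B3LYP-D3(BJ)/def2-SVP, and the harmonic frequencies are computed on it at the same level; 298.15 K and 1 atm, ideal gas, are the conditions of the free energies; at the saddle point the two molecules move as one: of two molecules' translation and rotation only one molecule's is left, and the free energy counts that loss where the electronic energy does not.

The hydrogen member comes to a barrier of 8.4 kcal/mol in electronic energy, the methyl member to one of 5.8 kcal/mol; the gap is 2.6 kcal/mol, and the lower barrier is the methyl member's.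

In free energy one finds a barrier of 20.7 kcal/mol for the hydrogen member and of 18.5 kcal/mol for the methyl member: the two lie 2.2 kcal/mol apart, and the methyl member has the lower barrier.

Between electronic energy and free energy the two barriers move by +12.3 kcal/mol (the hydrogen member) and +12.7 kcal/mol (the methyl member): the gap (the methyl member's barrier less the hydrogen member's) goes from -2.6 kcal/mol to -2.2 kcal/mol and so moves by 0.4 kcal/mol.

Taking the counted pairs of the class together, 70 pairs of 61 reactions, 13.1 kcal/mol is the median size of a barrier's move and 0.8 kcal/mol that of a gap's; eight of ten gaps move by 1.5 kcal/mol or less; of the 59 pairs whose gap is called in electronic energy, the order in free energy is the same in 46, the reverse in none and too close to call in 13; this pair is one of those counted.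

When a further pair of the class is taken up, the estimate of the gap in free energy is the gap in electronic energy, to within 1.5 kcal/mol in eight cases of ten; the barriers themselves move at least twice as far: 13.1 kcal/mol in the median against 0.8 kcal/mol; none of these numbers says how accurate the harmonic treatment is.

With 0.4 kcal/mol, the move of this pair's gap lies within the allowance of 1.5 kcal/mol; the pair's order holds: the methyl member has the lower barrier in electronic energy and in free energy.

How often such an estimate holds was counted on some computed cases of the class; for further cases it may hold less often.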